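As drawn in `COC(=O)[C:9](=[CH2:6])/[CH:7]=[CH:3]/COC/[CH:5]=[CH:4]/C>>COC(=O)[C:9]1=[CH:7][C@@H:3]2COC[C@@H:5]2[C@@H:4](C)[CH2:6]1`, a methyl ester group sits on C9, a methyl group sits on C4, and C3 and C5 each carry one methylene of an ether tether. C6 is a methylene end with two hydrogens, and C7, between C9 and C3, bears a single hydrogen. The reactant is an open-chain triene. Its diene runs over C6, C9, C7 and C3, with double bonds between C6 and C9 and between C7 and C3. Its separate alkene joins C5 and C4, and the chain of methylene, oxygen and methylene links this alkene to the diene. On reaction, the new bond C6-C4 forms between the methylene end and the methyl-bearing alkene carbon, and the new bond C3-C5 forms between the two carbons that carry the tether. C6-C9 drops to a single bond, C7-C3 drops to a single bond, C4-C5 drops to a single bond, and C9-C7 rises to a double bond. The product holds two new rings, one of six carbons and one of five atoms that takes in the ether oxygen. C3, C5 and C4 now each bear one hydrogen as saturated ring carbons, and C6 is a ring methylene.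

53 reactions that we have computed ourselves make up a card (a summary in numbers, counted over reactions of one class) of this reaction's class: each is, as drawn, an intramolecular Diels-Alder reaction; all of them start from a triene whose diene and alkene are joined by an ether tether; the card takes, of each reaction, the path that gives a cis ring fusion. Energies are electronic energies at ωB97M-V/def2-TZVP//B3LYP-D3(BJ)/def2-SVP in the gas phase; a barrier counts from the minimum at the reactant end of the path. From 20.1 kcal/mol to 26.0 kcal/mol run the middle eight tenths of the card's barriers; the median of all is 22.0 kcal/mol. For a member left out, the estimate by the others' median lies 2.1 kcal/mol from its calculated barrier on the mean; it comes within two kcal/mol for 68% of the members. For this reaction, left out of the count, the card says 21.9 kcal/mol. This reaction's calculated barrier is 22.5 kcal/mol. This barrier lies inside the span in which eight of ten of the card's barriers lie. The estimate missed by 0.6 kcal/mol, too low; that is smaller than the card's mean error of 2.1 kcal/mol. The two forming bonds go by length on the card: the shorter of each reaction with the shorter ones, the longer with the longer; at the saddle point, in eight of ten of the card's reactions the shorter forming bond (C6-C4 here) measures between 2.12 Å and 2.23 Å; the card's estimate is 2.18 Å, the calculated length 2.21 Å; in eight of ten of the card's reactions the longer forming bond (C3-C5 here) measures between 2.26 Å and 2.42 Å; the card's estimate is 2.33 Å, the calculated length 2.36 Å.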